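The ethyl member: `CC[N:8]([SiH3:5])[C:7](C)=[O:1]>>CC/[N:8]=[C:7](\C)[O:1][SiH3:5]`

The 4-pyridyl member: `C[C:7](=[O:1])[N:8](c1ccncc1)[SiH3:5]>>C/[C:7]([O:1][SiH3:5])=[N:8]\c1ccncc1`

Read from left to right, both reactions drawn here are of one class: each is a 1,3-shift of a silyl group from nitrogen to oxygen.

What stays the same in both: the reacting core. Each reactant is an amide of acetic acid with a silyl group on the amide nitrogen. N8 is that nitrogen, Si5 is the silicon, and C7 is the carbonyl carbon, which carries a methyl group, a double bond to O1 and a single bond to N8. In both reactions Si5-O1 forms and Si5-N8 breaks. In the same step N8-C7 rises to a double bond and C7-O1 drops to a single bond.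

What differs is the third substituent on N8. The ethyl member has an ethyl group there, a two-carbon chain bonded through its methylene carbon. The 4-pyridyl member has a 4-pyridyl group there. That group is a six-membered ring with one nitrogen, bonded through the ring carbon para to that nitrogen. Either way, the varied group sits directly on N8, a reacting atom.

Each product is a silyl imidate: C7 carries the methyl group, O1 links C7 to the silyl group, and N8 is doubly bonded to C7 and bears the ethyl or 4-pyridyl group.

At 1.0 kcal/mol or less a gap counts as too close to call; both members' barriers are counted from the reactant at its lowest located minimum; the numbers compared are electronic energies at B3LYP-D3(BJ)/def2-SVP; both media use one set of geometries, optimised in the gas phase.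

The ethyl member comes to a barrier of 13.6 kcal/mol in the gas phase, the 4-pyridyl member to one of 11.6 kcal/mol: the 4-pyridyl member has the lower barrier, by 2.0 kcal/mol.

In a conductor-like polarizable continuum model of acetonitrile one finds a barrier of 13.8 kcal/mol for the ethyl member and of 11.7 kcal/mol for the 4-pyridyl member: the two lie 2.1 kcal/mol apart, and the 4-pyridyl member has the lower barrier.

From the gas phase to the conductor-like model of acetonitrile the ethyl member's barrier moves by +0.2 kcal/mol and the 4-pyridyl member's by +0.1 kcal/mol; with its sign, as the 4-pyridyl member's barrier less the ethyl member's, the gap reads -2.0 kcal/mol and then -2.1 kcal/mol: a move of 0.1 kcal/mol.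

Among 244 counted pairs that 171 reactions of the class form, the median size of a barrier's move is 0.8 kcal/mol, that of a gap's move 0.2 kcal/mol; 0.5 kcal/mol or less is the move of eight gaps in ten; the order that is called in the gas phase, in 162 pairs, stands in the conductor-like model of acetonitrile in 152, is turned round in none and is too close to call in 10; this pair is among those counted.

As for a further pair of this class, carry the gap over from the gas phase to the conductor-like model of acetonitrile unchanged and allow 0.5 kcal/mol, which covers eight cases of ten; a barrier by itself moves by 0.8 kcal/mol in the median, at least twice as far as a gap (0.2 kcal/mol); none of these numbers says how accurate the continuum model is.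

This pair's own move of the gap, 0.1 kcal/mol, lies within the 0.5 kcal/mol that covers eight cases of ten; and the order stands: the lower barrier is the 4-pyridyl member's in the gas phase and in the conductor-like model of acetonitrile.

How often such an estimate holds was counted on some computed cases of the class; for further cases it may hold less often.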